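Notes to self on the step `CO[C:3]1=[CH:8][CH:2]=[CH:9]C1.C[N:7]=[O:1]>>CO[C@:3]12C[C@H:9]([CH:2]=[CH:8]1)[N:7](C)[O:1]2`. Bond bookkeeping comes before anything else. C9-N7 forms and C3-O1 forms; those are the two new bonds. Inside the diene part, C9-C2 drops to a single bond, C8-C3 drops to a single bond, and C2-C8 rises to a double bond. N7-O1 drops to a single bond as well. The partners are `CO[C:3]1=[CH:8][CH:2]=[CH:9]C1`, a five-membered ring that carries a methoxy group on C3, and `C[N:7]=[O:1]`, with a methyl group on N7. The product is `CO[C@@:3]12[CH:8]=[CH:2][C@@H:9](C1)[N:7](C)[O:1]2`, where N7 and O1 bridge C9 and C3. At the transition state the reacting atoms form a ring of six atoms, and the shape is endo.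

Questions I want answered: how high is the barrier? And when I quote that barrier, which number do I mean, given that one saddle point can be evaluated in several ways?

Convention for these notes: what follows is electronic energy at ωB97M-V/def2-TZVP on geometries from B3LYP-D3(BJ)/def2-SVP in the gas phase wherever nothing else is named, with each barrier counted from the separated molecules. For this saddle point I write down a barrier of 9.9 kcal/mol in electronic energy above the separated molecules at ωB97M-V/def2-TZVP//B3LYP-D3(BJ)/def2-SVP in the gas phase.

What happens to that figure when the geometries stay as they are and only the level of the energy is swapped? Side by side, on the geometries optimised at B3LYP-D3(BJ)/def2-SVP, the saddle point's and those of the minima on both sides, the barrier in electronic energy above the separated molecules in the gas phase comes to 1.7 kcal/mol at B3LYP-D3(BJ)/def2-SVP, 8.1 kcal/mol at M06-2X/6-311+G(d,p), 6.2 kcal/mol at M06-2X/6-31G(d) and 9.9 kcal/mol at ωB97M-V/def2-TZVP. All four belong to the same saddle point, so any quoted value needs its label next to it.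

Next, each of the other two levels against the level of the geometry itself. For the one with the diffuse functions, in electronic energy in the gas phase, the change from B3LYP-D3(BJ)/def2-SVP to M06-2X/6-311+G(d,p)//B3LYP-D3(BJ)/def2-SVP raises the barrier, counted from the separated molecules, by 6.4 kcal/mol. For its companion, in electronic energy in the gas phase, the change from B3LYP-D3(BJ)/def2-SVP to M06-2X/6-31G(d)//B3LYP-D3(BJ)/def2-SVP raises the barrier, counted from the separated molecules, by 4.5 kcal/mol.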